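`C[C:6](F)=[C:8]=O.C[C:3](F)=[C:7]=O`

One group differs between these two reactions: the atom on C6 is fluorine in the fluoro member and chlorine in the chloro member. In the fluoro member two molecules of the ketene `CC(F)=C=O` join up. In the chloro member the ketene `CC(Cl)=C=O` meets `CC(F)=C=O`, the partner from the fluoro member, with its fluorine on C3. The whole fluoro reaction, with the reacting atoms labelled, is `C[C:6](F)=[C:8]=O.C[C:3](F)=[C:7]=O>>C[C@:6]1(F)[C:8](=O)[C@@:3](C)(F)[C:7]1=O`.

Reading the drawing, C6-C7 forms and C8-C3 forms. C6-C8 drops to a single bond, and C3-C7 drops to a single bond. The product is a four-membered carbon ring with two ketone groups opposite each other, and a methyl group and a halogen on each of the other two ring carbons. The group that was changed sits directly on C6, an atom that gains a bond.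

A chemist swapping that halogen has a few plain questions. What happens to the barrier? How far has the new bond at C6 come when the transition state is reached, and how far has the other new bond come? Where does each reaction end up?

For the energies, the level is ωB97M-V/def2-TZVP//B3LYP-D3(BJ)/def2-SVP in the gas phase and the energies are given in electronic energy, unless something else is named; a barrier is counted from the separated molecules. On the barrier itself, from the fluoro member to the chloro member the barrier in electronic energy above the separated molecules at ωB97M-V/def2-TZVP//B3LYP-D3(BJ)/def2-SVP in the gas phase goes up by 2.5 kcal/mol, from 4.3 kcal/mol to 6.8 kcal/mol.

Now the transition states, bond by bond. By bond order is meant the Wiberg bond order in the IAO basis, at B3LYP-D3(BJ)/def2-SVP. Start at the carbon that carries the changed group, with C6-C7: the share of its change in bond order that C6-C7 has made at the transition state of the chloro member, 50%, is larger than that at the transition state of the fluoro member, 43%. Then the other new bond, C8-C3, at the far side of the ring from the changed group's new bond. At the transition state of the fluoro member, C8-C3 is less advanced than C6-C7, and at the transition state of the chloro member, C8-C3 is less advanced than C6-C7.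

How do the two new bonds compare as a pair? Here the two members are about the same in the mean share of their change in bond order that the two forming bonds have made, the share of its change in bond order that C8-C3 has made and the synchronicity, all at the transition state. As for the place on the path, the transition state is early in both members.

At the other end of the step stands the ring product, and the reaction energy in electronic energy between the separate, relaxed molecules of the two sides at ωB97M-V/def2-TZVP//B3LYP-D3(BJ)/def2-SVP in the gas phase for the fluoro member, -45.5 kcal/mol, is lower than that for the chloro member, -41.2 kcal/mol.

With the method that optimised the geometries, the barrier in electronic energy above the separated molecules at B3LYP-D3(BJ)/def2-SVP in the gas phase for the chloro member, 1.5 kcal/mol, is higher than that for the fluoro member, -1.0 kcal/mol.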